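Bonds to keep straight, in `C1[C@H]2CN(c3cc(c[n:5]c3)Nc3cccc(c3)Cl)C[C@@H]1N2.[CH3:6][Br:1]>>c1cc(Cl)cc(Nc2cc(N3C[C@@H]4C[C@H](C3)N4)c[n+:5](c2)[CH3:6])c1.[Br-:1]`: N5-C6 forms, C6-Br1 breaks. The change drawn is a substitution of halide by the ring nitrogen of a pyridine-type ring. Reading the drawing: N5 is the ring nitrogen of the substrate, in a six-membered ring with one nitrogen. C6 is the methyl carbon of the bromomethane. Both reactants are neutral; the product side is a ring cation, with a formal plus charge on N5 and the methyl group on it, plus bromide. Nothing else in the substrate changes its bonds, so the chloroaryl ring and the bridged amine stay as drawn.

Note to self: this is one saddle point, but several numbers get called "the barrier". How high is it? In which kind of energy? Counted from what?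

Convention for everything below: the measure is gas-phase electronic energy, from the isolated molecules, where nothing else is named. OrbMol v2 (a neural network potential) yielded both geometries and energies. The bare number: the step carries a 24.9 kcal/mol barrier, in electronic energy, above the separated molecules. One initial conformer lies behind the barrier.

Next kind of energy, as far as I have it: free energy. Treating low modes after Grimme means that each vibration's entropy is placed between that of a harmonic oscillator and that of a free rotor, closer to the rotor the softer the vibration, while zero-point energy and enthalpy stay harmonic. How far does the barrier shift with that swap? In free energy (298 K, 1 atm, low modes after Grimme), the barrier counted from the separate molecules is 12.2 kcal/mol higher than in electronic energy. The line to quote there is a 37.1 kcal/mol barrier, in free energy, above the separate molecules.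

Now the other choice: from where is the barrier counted? The substrate and the bromomethane can also be taken as one pair, and the minimum of that pair is a zero of its own. How far apart do the two zeros lie? From the complex of the two partners the electronic barrier is 2.8 kcal/mol higher than from the isolated molecules. That count gives a 27.7 kcal/mol barrier, in electronic energy, above the two partners' complex. Same pair, other kind of energy: this step shows a 30.5 kcal/mol barrier, in free energy, above the complex of the two partners. The potential mimics ωB97M-V with def2-TZVPD.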